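On the reacting nitrogen of this molecule sit a methyl group, a vinyl group and a carbonyl group that carries an amino group: `C[N:5]([C:9](N)=O)[CH:4]=[CH2:8]>>C/[N:5]=[CH:4]\[CH2:8][C:9](N)=O`. In this step, as in every member of its class, a carbon-carbon bond forms, a carbon-nitrogen bond breaks, a carbon-nitrogen single bond becomes a double bond and a carbon-carbon double bond becomes a single bond; the members are steps that start from one molecule, all from two public data sets and recomputed here. The class takes in which changing bonds share an atom and leaves out all else in a structure; in size the members go up to 10 non-hydrogen atoms. The starting material is a urea. N5 is its substituted nitrogen and bears three carbons and no hydrogen: the methyl carbon, the carbonyl carbon C9 and the vinyl carbon C4. C9 carries the carbonyl oxygen and the amino group, the second nitrogen of the urea. C4 bears one hydrogen and a double bond to C8, the methylene end of the vinyl group, with its two hydrogens. The reacting atoms make a chain that runs C9, N5, C4, C8, with no bond drawn between C9 and C8. N5-C9 breaks and C9-C8 forms, which passes the carbonyl carbon from one end of that chain to the other. N5-C4 rises to a double bond and C4-C8 drops to a single bond. At the saddle point N5, C4, C8 and C9 form a ring of four atoms. The product is an imine with a primary amide on its carbon chain. N5 now bears the methyl group and the new double bond to C4; C4 bears its hydrogen and C8; C8 is a methylene group between C4 and the carbonyl carbon C9. Measured from the minimum at the reactant end of the path, the two barriers share one level, B3LYP-D3(BJ)/def2-SVP in the gas phase, which also gave geometries and harmonic frequencies; in this class one molecule passes through the saddle point. A barrier with zero-point energy is the electronic barrier plus the change in the energy that vibrations retain at absolute zero. This step's barrier: 83.2 kcal/mol in electronic energy, 80.4 kcal/mol with zero-point energy; the correction is -2.8 kcal/mol. The class is counted over 194 steps: their median correction is -2.3 kcal/mol, and four in five of them fall between -3.1 kcal/mol and -1.6 kcal/mol; the step told here lies inside that range. Taking 2.3 kcal/mol off the electronic barrier of each of these steps gave the one with zero-point energy to within 0.8 kcal/mol in at least four cases in five: the margin to keep. Here: 80.9 kcal/mol with the median correction, 80.4 kcal/mol by the calculation: 0.5 kcal/mol apart, inside the margin.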